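The case under discussion is the step `O=[N+]([O-])c1ccc([C@@H:4]([CH:2]=[CH2:6])[O:3][C:5]#[N:1])cc1>>O=[N+]([O-])c1ccc(/[CH:4]=[CH:2]/[CH2:6][N:1]=[C:5]=[O:3])cc1`. On the left, C4 carries four different substituents: a hydrogen, a para-nitrophenyl ring, a vinyl group made up of C2 and C6, and the oxygen O3. O3 is bonded in turn to C5, and C5 is triply bonded to N1, so the oxygen bears a cyano group and the reactant is an allylic cyanate. The nitro group stands on the ring para to C4, and neither it nor the ring carries a label. C6 is a terminal methylene carbon, doubly bonded to C2, and C2 bears one hydrogen.

The right-hand structure is an isomer of the left-hand one: no atom enters or leaves. Counting along the chain N1, C5, O3, C4, C2, C6 gives six atoms. The bond at the centre of this chain, O3-C4, breaks, and a new bond, N1-C6, joins its two ends. One bond therefore forms and one breaks, while the other four bonds of the chain change their order. The oxygen stays bonded to C5, and the product carries an isocyanate group, with C5 doubly bonded to both N1 and O3. That group hangs on the methylene carbon C6 through N1. The carbon-carbon double bond now links C4 and C2, is drawn trans, and has the para-nitrophenyl ring directly on C4. C4 is no longer a stereocentre as drawn. At the calculated transition state, these six reacting atoms form a ring.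

Energies are electronic, at B3LYP-D3(BJ)/def2-SVP; the barrier is counted from the minimum at the reactant end of the path; each number in a solvent rests on single points at the gas-phase geometries and is set against the gas phase; 0.5 kcal/mol or less counts as about the same. For this rearrangement the calculation arrives at a barrier of 10.2 kcal/mol in the gas phase. In acetonitrile the conductor-like model lowers the barrier by 2.7 kcal/mol and SMD lowers it by 3.5 kcal/mol. In toluene the conductor-like model lowers the barrier by 1.4 kcal/mol and SMD lowers it by 1.9 kcal/mol. Acetonitrile leaves the barrier 1.3 kcal/mol below where toluene leaves it, both in the conductor-like model. Charges are IAO charges. The labelled atoms are N1 and C5 of the cyano group, the oxygen O3, the ring-bearing carbon C4, and C2 and C6 of the vinyl group; at them N1-C6 forms, O3-C4 breaks, C5-O3 and C4-C2 each rise to a double bond, N1-C5 drops to a double bond and C2-C6 drops to a single bond. Signs aside, the labelled atoms bear about as much charge at the transition state as at the reactant end of the path. In every 100 steps computed alike whose labelled atoms bear about as much charge, signs aside, at the transition state, acetonitrile in the conductor-like model lowers the barrier in 51, raises it in 16 and leaves it about the same in 33: this step belongs to the 51 with the lower barrier; in SMD acetonitrile lowers this step's barrier.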